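Let us look at which groups sit on the reacting atoms in `C=C/[CH:8]=[N+:5](/C)[O-:3].CC(=O)OC[C:4]#[C:9]C>>C=C[C@H:8]1[N:5](C)[O:3][C:4](COC(C)=O)=[C:9]1C`. C8 carries a vinyl group and a hydrogen and is double-bonded to N5. N5 carries a methyl group and the positive charge, and its neighbour O3 carries the negative charge. Across the triple bond, C9 carries a methyl group and C4 carries the acetoxymethyl group.

The step drawn here, read from left to right, is a 1,3-dipolar cycloaddition of a nitrone to an alkyne.

Two bonds form, C8-C9 and O3-C4. C8-N5 drops to a single bond. The product keeps a double bond between C4 and C9, in a ring of five atoms.

What height should we put on the board for this step? The forecaster reasoned that the vinyl group would stabilise the dipole somewhat and make the nitrone less reactive. It also thought that the vinyl group would help C8 reach C9 readily. The forecaster argued that the triple bond should get no help from a conjugating electron-withdrawing group. Bending the linear alkyne would add to the cost.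

The forecaster expected a strongly exothermic reaction, with a pi bond of the triple bond and a pi bond of the nitrone traded for two sigma bonds. It thought that the nitrogen-oxygen single bond and the lost conjugation with the vinyl group would cut into that.

We need a convention now: unless something else is named, an energy here is an electronic energy at ωB97M-V/def2-TZVP on geometries from B3LYP-D3(BJ)/def2-SVP in the gas phase and a barrier is counted from the separated molecules. In the calculation the climb comes out as a 13.7 kcal/mol barrier at ωB97M-V/def2-TZVP//B3LYP-D3(BJ)/def2-SVP in the gas phase, in electronic energy, above the separated molecules. The blind forecast of 20.0 kcal/mol for the barrier in electronic energy above the separated molecules at ωB97M-V/def2-TZVP//B3LYP-D3(BJ)/def2-SVP in the gas phase lies 6.3 kcal/mol over the calculated value.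

Now we walk through the kinds of energy, starting from that bare electronic value. Next comes a 14.9 kcal/mol barrier at ωB97M-V/def2-TZVP//B3LYP-D3(BJ)/def2-SVP in the gas phase, in electronic energy with zero-point energy, above the separated molecules. For the enthalpy we write down a 14.2 kcal/mol barrier at ωB97M-V/def2-TZVP//B3LYP-D3(BJ)/def2-SVP in the gas phase, in enthalpy, above the separated molecules. Free energy is our next stop, with a 29.4 kcal/mol barrier at ωB97M-V/def2-TZVP//B3LYP-D3(BJ)/def2-SVP in the gas phase, in free energy (harmonic, 1 atm), above the separated molecules.

The treatment of low modes after Grimme gives each vibration an entropy between that of a harmonic oscillator and that of a free rotor, closer to the rotor the softer the vibration, while zero-point energy and enthalpy stay harmonic. With this treatment we have a 29.4 kcal/mol barrier at ωB97M-V/def2-TZVP//B3LYP-D3(BJ)/def2-SVP in the gas phase, in free energy (low modes after Grimme, 1 atm), above the separated molecules. With the standard state changed as well, the board shows a 27.5 kcal/mol barrier at ωB97M-V/def2-TZVP//B3LYP-D3(BJ)/def2-SVP in the gas phase, in free energy (low modes after Grimme, 1 M), above the separated molecules.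

Now the starting point of the count. The two partners can first form a complex, and from that zero we write a 22.3 kcal/mol barrier at ωB97M-V/def2-TZVP//B3LYP-D3(BJ)/def2-SVP in the gas phase, in electronic energy, above the complex of the two partners. In free energy with the Grimme treatment, the same zero gives a 23.8 kcal/mol barrier at ωB97M-V/def2-TZVP//B3LYP-D3(BJ)/def2-SVP in the gas phase, in free energy (low modes after Grimme, 1 atm), above the complex of the two partners. Counted from the complex of the two partners the barrier in electronic energy at B3LYP-D3(BJ)/def2-SVP in the gas phase is 12.2 kcal/mol higher than counted from the separated molecules. One caution: in a basis of this size each partner borrows the other's basis functions once the two are close, which lowers the complex and the transition state by a few kcal/mol against the separated molecules (basis-set superposition).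

Where does the step lead? The path ends at a -36.6 kcal/mol reaction energy at ωB97M-V/def2-TZVP//B3LYP-D3(BJ)/def2-SVP in the gas phase, in electronic energy, between the minima at the two ends of the path. We also note a -29.7 kcal/mol reaction energy at B3LYP-D3(BJ)/def2-SVP in the gas phase, in electronic energy, between the minima at the two ends of the path. The two sides stand apart by a -46.8 kcal/mol reaction energy at ωB97M-V/def2-TZVP//B3LYP-D3(BJ)/def2-SVP in the gas phase, in electronic energy, between the separate, relaxed molecules of the two sides. The blind forecast of -40.0 kcal/mol for the reaction energy in electronic energy between the separate, relaxed molecules of the two sides at ωB97M-V/def2-TZVP//B3LYP-D3(BJ)/def2-SVP in the gas phase lies 6.8 kcal/mol over the calculated value.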